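`[CH:5]#[N+:1][CH2-:9].FC(F)(F)c1ccc([C:6]#[CH:7])cc1>>FC(F)(F)c1ccc([C:6]2=[CH:7][CH:5]=[N:1][CH2:9]2)cc1`

`[CH:5]#[N+:1][CH2-:9].CC(C)(C)[C:6]#[CH:7]>>CC(C)(C)[C:6]1=[CH:7][CH:5]=[N:1][CH2:9]1`

The two reactions drawn here belong to one class: read from left to right, each is a 1,3-dipolar cycloaddition of a nitrile ylide to an alkyne.

Same in both: the nitrile ylide on the left. Its carbon C5 bears one hydrogen and a triple bond to N1. N1 carries the formal positive charge and a single bond to C9, a methylene end with the formal negative charge. The other partner is a terminal alkyne in each reaction: C6 and C7 are joined by a triple bond, and C7 bears the hydrogen.

Two bonds form, the same two in both reactions: C5-C7 and C9-C6. As drawn, no bond breaks. C7-C6 is drawn triple in the alkyne and double in the product, and the link between C5 and N1 is likewise drawn triple on the left and double on the right.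

The one change is the group on C6, an atom that gains a bond in the reaction. In the 4-(trifluoromethyl)phenyl member, C6 carries a benzene ring through one ring carbon, with a trifluoromethyl group on the ring carbon opposite. In the tert-butyl member, C6 carries a carbon with three methyl groups.

Each product is a five-membered ring with one nitrogen and four carbons. Going round it: C6, C7, C5, N1, C9, back to C6. The ring has two double bonds, one between C6 and C7 and one between C5 and N1, and C9 is a methylene between N1 and C6.

The zero of both barriers is the separated molecules; at 1.0 kcal/mol or less a gap counts as too close to call; each structure is the one optimised in the gas phase, with the solvent model added by a single-point calculation; the numbers compared are electronic energies at B3LYP-D3(BJ)/def2-SVP.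

The 4-(trifluoromethyl)phenyl member's barrier stands at 4.7 kcal/mol and the tert-butyl member's at 8.9 kcal/mol in the gas phase; the gap is 4.2 kcal/mol, and the lower barrier is the 4-(trifluoromethyl)phenyl member's.

In a conductor-like polarizable continuum model of toluene the calculation gives 5.7 kcal/mol for the 4-(trifluoromethyl)phenyl member and 10.1 kcal/mol for the tert-butyl member; between the two lies a gap of 4.4 kcal/mol, the 4-(trifluoromethyl)phenyl member being the lower.

Going from the gas phase to the conductor-like model of toluene, the barrier of the 4-(trifluoromethyl)phenyl member moves by +1.0 kcal/mol, that of the tert-butyl member by +1.2 kcal/mol; the gap between the two, counted as the tert-butyl member's barrier less the 4-(trifluoromethyl)phenyl member's, changes from +4.2 kcal/mol to +4.4 kcal/mol, by 0.2 kcal/mol.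

Among 164 counted pairs that 191 reactions of the class form, the same change of medium moves a barrier by 1.0 kcal/mol in the median and a pair's gap by 0.3 kcal/mol, sizes without sign; eight of ten gaps move by 0.5 kcal/mol or less; counted over the 113 pairs whose gap is called in the gas phase: the same order in the conductor-like model of toluene in 108, the other order in none, too close to call in 5; this pair is among those counted.

If a further pair of this class is in question, the gap in the gas phase stands for the gap in the conductor-like model of toluene, give or take 0.5 kcal/mol in eight cases of ten; a barrier by itself moves by 1.0 kcal/mol in the median, at least twice as far as a gap (0.3 kcal/mol); the 0.5 kcal/mol comes from the spread of the gaps' moves and says nothing of the error of the continuum model.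

The gap of this pair moves by 0.2 kcal/mol, which lies within the 0.5 kcal/mol that covers eight cases of ten; the 4-(trifluoromethyl)phenyl member has the lower barrier in the gas phase and in the conductor-like model of toluene alike: the order holds.

How often such an estimate holds was counted on some computed cases of the class; for further cases it may hold less often.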